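The bond to be made and the bond to be broken can be read from the labelled reaction `C/[C:8](=[CH:2]/[C:6](C(F)(F)F)=[O:3])[O:1][C:9](=O)c1cccc(C#N)c1>>C[C:8](/[CH:2]=[C:6](/C(F)(F)F)[O:3][C:9](=O)c1cccc(C#N)c1)=[O:1]`: O3-C9 forms and O1-C9 breaks. The step drawn here, read from left to right, is a 1,5-shift of an acyl group between the two oxygens of an enol ester of a 1,3-dicarbonyl compound. The reactant is a neutral enol ester. Its enol carbon C8 carries a methyl group, the ester oxygen O1 and a double bond to C2, a carbon with one hydrogen. C2 is joined to C6, the carbonyl carbon of a ketone, and C6 bears O3 as its carbonyl oxygen and a trifluoromethyl group. As drawn, O1 and C6 stand on the same side of the C2-C8 double bond. O1 is also bonded to C9, the acyl carbon, which has its own carbonyl oxygen and is attached to a benzene ring; that ring carries a cyano group meta to C9. The acyl group keeps this carbonyl oxygen and the substituted ring on both sides of the reaction. C9 passes from one end of the five-atom chain O1, C8, C2, C6, O3 to the other. Four further bonds along that chain change their order. C8-O1 rises to a double bond, and C2-C6 rises to a double bond; O3-C6 drops to a single bond, and C2-C8 drops to a single bond. The product `C[C:8](=[O:1])/[CH:2]=[C:6](\[O:3][C:9](=O)c1cccc(C#N)c1)C(F)(F)F` is again an enol ester. New in it are the ester link at O3, a ketone carbonyl at C8, which still bears the methyl group, and an enol carbon C6 bearing O3 and the trifluoromethyl group, with O3 and C8 on the same side of the C2-C6 double bond. Geometries from B3LYP-D3(BJ)/def2-SVP; on them electronic energies in the gas phase, barriers from the reactant at its lowest located minimum. Between B3LYP-D3(BJ)/def2-SVP and ωB97M-V/def2-TZVP this step's barrier moves by +1.7 kcal/mol: from 15.8 kcal/mol to 17.5 kcal/mol. Eight of ten of the 160 steps of its class computed alike show a move between +1.0 kcal/mol and +2.9 kcal/mol, with a median of +1.8 kcal/mol: this step lies inside that span. A next step of this class computed alike: its barrier at B3LYP-D3(BJ)/def2-SVP plus the class's median, give or take 1.1 kcal/mol, is what to expect at ωB97M-V/def2-TZVP: it held in eight of ten or more of these steps. Held against this step: the sum, 17.6 kcal/mol, lies 0.1 kcal/mol from the barrier at ωB97M-V/def2-TZVP, 17.5 kcal/mol: inside the allowance.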